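`C[N-:7][N+:5]#[C:2]C(F)(F)F.CN(C)[CH:4]=[CH2:1]`

Five atoms carry every change in this step, and at the saddle point they form a ring: C1, C4, C2, N5 and N7. Before any energy is quoted, what has to be known about them? The whole reaction is `C[N-:7][N+:5]#[C:2]C(F)(F)F.CN(C)[CH:4]=[CH2:1]>>CN(C)[C@H:4]1[C:2](C(F)(F)F)=[N:5][N:7](C)[CH2:1]1`. One molecule is `C[N-:7][N+:5]#[C:2]C(F)(F)F`. Its C2 bears the trifluoromethyl group and is drawn with a triple bond to the positively charged N5; N5 is joined in turn to the negatively charged N7, which bears a methyl group. The other molecule is `CN(C)[CH:4]=[CH2:1]`. Its C4 bears the dimethylamino group, and C1 is the methylene end of the double bond.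

What must happen for these two to become `CN(C)[C@H:4]1[C:2](C(F)(F)F)=[N:5][N:7](C)[CH2:1]1`? C2-C4 forms and N7-C1 forms, two new bonds that close a ring. C2-N5 drops to a double bond, and C4-C1 drops to a single bond. In the product the carbon with the dimethylamino group stands next to the carbon with the trifluoromethyl group, and the methylene carbon is bonded to the nitrogen that bears the methyl group.

So much can be read from the drawings. They are silent on the height of the climb, and a sceptic has to ask what a quoted barrier refers to. From where is it counted, in which kind of energy, and at which level was the saddle point located? Here barriers are counted from the separated molecules; unless something else is named they are given in electronic energy, in the gas phase, at B3LYP-D3(BJ)/def2-SVP. The saddle point and the minima on both sides were optimised at that level, and every other level enters as a single point on those structures.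

How high is the barrier at each of the levels, taken one by one? As computed, the barrier in electronic energy above the separated molecules in the gas phase, always with the saddle point and the minima on both sides as optimised at B3LYP-D3(BJ)/def2-SVP, comes to 2.2 kcal/mol at B3LYP-D3(BJ)/def2-SVP, 10.2 kcal/mol at B3LYP/def2-SVP, 2.7 kcal/mol at PBE0-D3(BJ)/def2-SVP and 8.9 kcal/mol at ωB97X-D/def2-TZVP.

What does the step release? The geometry's own level yields a reaction energy of -64.6 kcal/mol in electronic energy between the separate, relaxed molecules of the two sides at B3LYP-D3(BJ)/def2-SVP in the gas phase. With the dispersion term left out there is a reaction energy of -55.8 kcal/mol in electronic energy between the separate, relaxed molecules of the two sides at B3LYP/def2-SVP//B3LYP-D3(BJ)/def2-SVP in the gas phase. The next level in the row has a reaction energy of -73.4 kcal/mol in electronic energy between the separate, relaxed molecules of the two sides at PBE0-D3(BJ)/def2-SVP//B3LYP-D3(BJ)/def2-SVP in the gas phase. The remaining level returns a reaction energy of -65.1 kcal/mol in electronic energy between the separate, relaxed molecules of the two sides at ωB97X-D/def2-TZVP//B3LYP-D3(BJ)/def2-SVP in the gas phase.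

Now the shifts of the barrier against the geometry's own level, in the same order. What is the share of the dispersion term? The calculation finds that at B3LYP-D3(BJ)/def2-SVP, in electronic energy, the D3(BJ) dispersion term lowers the barrier, counted from the separated molecules, by 8.0 kcal/mol. What does the second change of level do? The comparison says that, in electronic energy in the gas phase, the change from B3LYP-D3(BJ)/def2-SVP to PBE0-D3(BJ)/def2-SVP//B3LYP-D3(BJ)/def2-SVP moves the barrier, counted from the separated molecules, by 0.5 kcal/mol, which counts as about the same. And the third? For this saddle point, in electronic energy in the gas phase, the change from B3LYP-D3(BJ)/def2-SVP to ωB97X-D/def2-TZVP//B3LYP-D3(BJ)/def2-SVP raises the barrier, counted from the separated molecules, by 6.7 kcal/mol.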